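The methyl member: `FC(F)(F)c1ccc([N:7]=[N+:2]=[N-:4])cc1.C[CH:1]=[CH2:5]>>C[C@@H:1]1[N:7](c2ccc(C(F)(F)F)cc2)[N:2]=[N:4][CH2:5]1`

The cyclopropyl member: `FC(F)(F)c1ccc([N:7]=[N+:2]=[N-:4])cc1.C1CC1[CH:1]=[CH2:5]>>FC(F)(F)c1ccc([N:7]2[N:2]=[N:4][CH2:5][C@@H:1]2C2CC2)cc1`

The two reactions drawn here belong to one class: read from left to right, each is a 1,3-dipolar cycloaddition of an azide to an alkene.

What stays the same in the methyl member and the cyclopropyl member is the azide: a benzene ring with the azide chain on one carbon and a trifluoromethyl group para to it. Its three nitrogens are chained in the order N7, N2, N4. N7 is bonded to the benzene ring, N2 carries the formal plus charge, and the terminal N4 carries the formal minus charge. The alkene partner also has a terminal double bond in both reactions. C5 is its methylene end, and C1 is the other alkene carbon, bearing one hydrogen and the one group that differs.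

Two bonds form, N7-C1 and N4-C5, and no bond breaks as drawn. C1-C5 drops to a single bond, and N7-N2 drops to a single bond.

In the methyl member the group on C1 is a methyl group, and the alkene is propene. In the cyclopropyl member it is a cyclopropyl ring joined through one of its carbons, and the alkene is vinylcyclopropane. In each case the group sits directly on C1, an atom that gains a bond.

Each product is a triazoline, a five-membered ring running C1, N7, N2, N4, C5 and back to C1. The aryl ring stands on N7, the varied group on C1, and N2 and N4 share a double bond.

Every barrier below is an electronic energy at B3LYP-D3(BJ)/def2-SVP; either member's barrier starts from the separated molecules; the geometries come from the gas phase for both media; no lower barrier is named where the two lie within 1.0 kcal/mol. The barriers in the gas phase are 12.2 kcal/mol for the methyl member and 10.5 kcal/mol for the cyclopropyl member, a gap of 1.7 kcal/mol with the cyclopropyl member as the lower. In a conductor-like polarizable continuum model of acetonitrile the calculation gives 13.0 kcal/mol for the methyl member and 11.3 kcal/mol for the cyclopropyl member: the two lie 1.7 kcal/mol apart, and the cyclopropyl member has the lower barrier. Going from the gas phase to the conductor-like model of acetonitrile, the barrier of the methyl member moves by +0.8 kcal/mol, that of the cyclopropyl member by +0.8 kcal/mol: taken as the cyclopropyl member's barrier less the methyl member's, the gap is -1.7 kcal/mol before the change and after, no move to the tenth. For the 490 pairs counted in this class, which 505 reactions make up, barriers move by 1.4 kcal/mol in the median, gaps by 0.5 kcal/mol, each taken without its sign; in eight of ten pairs the gap moves by 1.1 kcal/mol at most; counted over the 278 pairs whose gap is called in the gas phase: the same order in the conductor-like model of acetonitrile in 228, the other order in none, too close to call in 50; the count holds this pair too. Should a further pair of this class come up, what the gap is in the gas phase serves as the estimate in the conductor-like model of acetonitrile, and 1.1 kcal/mol is what eight of ten keep within; against a gap's 0.5 kcal/mol, a barrier's own median move is 1.4 kcal/mol: twice as much or more; these numbers leave aside how near the continuum model comes to the truth. Worked on this pair: a move of 0.0 kcal/mol, within the 1.1 kcal/mol that eight of ten keep; the cyclopropyl member has the lower barrier in the gas phase and in the conductor-like model of acetonitrile alike: the order holds.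

How often such an estimate holds was counted on some computed cases of the class; for further cases it may hold less often.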